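The ring of atoms in which the bonds change can be read off the reaction as drawn, `Br[C:5]([CH:1]=[CH2:2])=[CH2:9].COC[C:4](C)=[S:7]>>COC[C@@:4]1(C)[CH2:9][C:5](Br)=[CH:1][CH2:2][S:7]1`: C9, C5, C1, C2, S7 and C4, six atoms in all. As drawn, from left to right, this step is a hetero-Diels-Alder reaction of a diene with a thiocarbonyl compound. Partner A is `[CH2:2]=[CH:1][C:5](=[CH2:9])Br`, which bears C1, C2, C5 and C9, and partner B is `COC[C:4](C)=[S:7]`, which bears C4 and S7.

What has to change between the two sides? Two bonds form, C9-C4 and C2-S7, and they close the ring. The double bonds C9-C5 and C1-C2 each drop to a single bond, C4-S7 drops to a single bond as well, and C5-C1 rises to a double bond.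

Which groups sit on the reacting atoms? C2 and C9 are methylene ends. C1 carries one hydrogen, and C5 carries the bromine, which stays on that carbon in the product. C4 carries a methyl group and the methoxymethyl group, and in the product it is also bonded to C9 and S7. S7 carries no substituent. This leaves several questions open. How far have the new bonds come at the saddle point? Which partner gives electrons on the way there? How high is the climb, and where does it end?

How long are the new bonds at the transition state? The optimised structure has 2.28 Å for C9-C4 and 2.57 Å for C2-S7 at the transition state. Set beside these stand C9-C4 at 1.55 Å at the product end of the path and C2-S7 at 1.85 Å.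

How far has each new bond come? The charges are IAO charges and the bond orders are of Wiberg's kind, in the IAO basis, at B3LYP-D3(BJ)/def2-SVP. The bond order of C9-C4 at the transition state, 0.33, and that of C2-S7, 0.30, are about the same, and the two forming bonds have made 32% of their change in bond order on average at the transition state.

What has become of the bonds that were drawn double? The saddle point shows a C4-S7 bond order of 1.49, a C9-C5 bond order of 1.53 and a C1-C2 bond order of 1.59. The drawn single bond between them on partner A shows a C5-C1 bond order of 1.29.

Where does this structure lie between the two ends of the path? The transition state is early. As for the course of the path, the path has a single stage.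

Which partner gives electrons? Partner A has given up 0.11 e of charge at the transition state, and partner B has taken up 0.11 e of charge at the transition state. What separates the frontier orbitals of the two molecules? The calculation finds a gap of 4.6 eV from the HOMO of partner B to the LUMO of partner A at B3LYP-D3(BJ)/def2-SVP, and beside it stands a gap of 4.8 eV from the HOMO of partner A to the LUMO of partner B at B3LYP-D3(BJ)/def2-SVP.

Now the height of the climb. Energies are given in electronic energy at ωB97M-V/def2-TZVP//B3LYP-D3(BJ)/def2-SVP in the gas phase and a barrier is counted from the separated molecules, unless something else is named. In the calculation, level after level on the same structures (the saddle point and the minima on both sides, from B3LYP-D3(BJ)/def2-SVP), the barrier in electronic energy above the separated molecules in the gas phase reads 2.6 kcal/mol at B3LYP-D3(BJ)/def2-SVP, 2.9 kcal/mol at B3LYP-D3(BJ)/6-31G(d), 9.0 kcal/mol at M06-2X/def2-TZVP, 8.2 kcal/mol at ωB97X-D/def2-SVP and 9.9 kcal/mol at ωB97M-V/def2-TZVP.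

What does a continuum around the molecules do to this barrier? For the first of two media, going from the gas phase to the SMD (solvation model based on density) continuum model of toluene at B3LYP-D3(BJ)/def2-SVP, in electronic energy, raises the barrier, counted from the separated molecules, by 1.2 kcal/mol. For the second, going from the gas phase to the SMD (solvation model based on density) continuum model of acetonitrile at B3LYP-D3(BJ)/def2-SVP, in electronic energy, raises the barrier, counted from the separated molecules, by 1.4 kcal/mol.

Where does the step end? The ring closure comes out with a -43.8 kcal/mol reaction energy in electronic energy between the separate, relaxed molecules of the two sides at ωB97M-V/def2-TZVP//B3LYP-D3(BJ)/def2-SVP in the gas phase.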